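`[BH3-:5][NH3+:6].C[C:4](C)=[N:3]CC#N>>[BH2:5][NH2:6].C[CH:4](C)[NH:3]CC#N`

`[BH3-:5][NH3+:6].C[C:4](C)=[N:3]c1cccc(F)c1>>[BH2:5][NH2:6].C[CH:4](C)[NH:3]c1cccc(F)c1`

Read from left to right, both reactions drawn here are of one class: each is a transfer of two hydrogens from an amine borane to an imine.

The single change between the two structures is the group on N3 of the imine: a cyanomethyl group in the cyanomethyl member, a 3-fluorophenyl group in the 3-fluorophenyl member. N3 is itself a reacting atom: the changed group sits directly on an atom that takes on a new bond. In the cyanomethyl member, N3 is bonded to a methylene carbon that carries the cyano group. In the 3-fluorophenyl member, N3 is bonded to a carbon of a six-membered benzene ring, with fluorine at the meta position to that carbon. The other reactant is common to both members: the amine borane, drawn with a formal negative charge on B5 and a formal positive charge on N6, with H5 on B5 and H6 on N6. The imine carbon C4 carries two methyl groups and is doubly bonded to N3. In both members, H6-N3 forms and H5-C4 forms; B5-H5 breaks and H6-N6 breaks; C4-N3 drops to a single bond. One product has B5 bonded to N6, each with two hydrogens. The other is a secondary amine: N3 carries the former H6, the changed group and an isopropyl group attached through C4, which now bears the former H5.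

The numbers compared are electronic energies in the gas phase; no structure is optimised anew for either level: the geometries are those of B3LYP-D3(BJ)/def2-SVP; at 1.0 kcal/mol or less a gap counts as too close to call; the zero of both barriers is the separated molecules.

The cyanomethyl member's barrier stands at 8.9 kcal/mol and the 3-fluorophenyl member's at 10.9 kcal/mol at M06-2X/def2-TZVP, a gap of 2.0 kcal/mol with the cyanomethyl member as the lower.

At ωB97M-V/def2-TZVP the calculation gives 11.1 kcal/mol for the cyanomethyl member and 12.6 kcal/mol for the 3-fluorophenyl member; the cyanomethyl member's is the lower by 1.5 kcal/mol.

With the change of level the cyanomethyl member's barrier moves by +2.2 kcal/mol and the 3-fluorophenyl member's by +1.7 kcal/mol; with its sign, as the 3-fluorophenyl member's barrier less the cyanomethyl member's, the gap reads +2.0 kcal/mol and then +1.5 kcal/mol: a move of 0.5 kcal/mol.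

Over 148 counted pairs, made of 122 reactions of this class, by size, the median move is 1.8 kcal/mol for a barrier and 0.3 kcal/mol for a gap, and eight gaps of ten move by 0.6 kcal/mol or less; among the 90 pairs with a called gap at M06-2X/def2-TZVP the order is the same at ωB97M-V/def2-TZVP for 80, the other way round for none and too close to call for 10; this pair is among those counted.

With a further pair of the class in view, the gap at M06-2X/def2-TZVP carries over to ωB97M-V/def2-TZVP as it is, within 0.6 kcal/mol in eight cases of ten; the barriers themselves move at least twice as far: 1.8 kcal/mol in the median against 0.3 kcal/mol; the 0.6 kcal/mol comes from the spread of the gaps' moves and says nothing of the error of either level.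

For this pair the gap's move is 0.5 kcal/mol: within the 0.6 kcal/mol that covers eight cases of ten; the order of the two holds, with the cyanomethyl member the lower at M06-2X/def2-TZVP as at ωB97M-V/def2-TZVP.

How often such an estimate holds was counted on some computed cases of the class; for further cases it may hold less often.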